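Question: which bonds change in the step `CC[S:5]([CH2:7][CH3:9])=[N:2]S(=O)(=O)c1ccccc1F>>[CH2:9]=[CH2:7].CC[S:5][NH:2]S(=O)(=O)c1ccccc1F`, and how high is its barrier?

The bonds to be made and broken are these: H9-N2 forms, H9-C9 breaks and C7-S5 breaks. The step drawn here, read from left to right, is a syn elimination of a sulfilimine over five centres, the nitrogen taking the beta hydrogen, giving an alkene and a sulfenamide. The reactant has a sulfur atom, S5, that carries two ethyl groups and a double bond to N2. N2 bears a sulfonyl group and no hydrogen. The sulfonyl sulfur holds two oxygens and a benzene ring, and that ring has a fluorine on the carbon next to the point of attachment. The ethyl group that reacts is the one made of C7 and C9. C7 is its methylene carbon, bonded to S5 and carrying two hydrogens. C9 is its methyl carbon, which holds H9 and two further hydrogens. The five centres form a chain in the drawing: H9 is joined to C9, C9 to C7, C7 to S5 and S5 to N2. The new H9-N2 bond links the two ends of this chain. Two molecules result. C9-C7 rises to a double bond, which gives ethene, with two hydrogens on each carbon. In the other product, the sulfur-nitrogen bond is drawn single, S5 bears one ethyl group and N2, and N2 bears the former H9 and the sulfonyl group.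

The two barriers are taken from the reactant at its lowest located minimum; one level serves throughout, B3LYP-D3(BJ)/def2-SVP in the gas phase, for geometries and harmonic frequencies too; in this class one molecule passes through the saddle point. The zero-point energy is the vibrational energy left at absolute zero; the saddle point's share less the starting point's is added to the electronic barrier. This step shows 22.9 kcal/mol as electronic barrier and 19.3 kcal/mol with zero-point energy, hence a correction of -3.6 kcal/mol. 95 of this class's steps give a median correction of -3.7 kcal/mol; their middle four fifths span -3.9 kcal/mol to -3.5 kcal/mol; the step told here lies inside that range. The rule to carry over: electronic barrier less 3.7 kcal/mol gives the barrier with zero-point energy, within 0.2 kcal/mol for at least four in five counted steps. 22.9 kcal/mol less 3.7 kcal/mol leaves 19.2 kcal/mol; computed: 19.3 kcal/mol; the gap, 0.1 kcal/mol, lies inside the margin. With the geometries unchanged, a better level, ωB97M-V/def2-TZVP, gives this step an electronic barrier of 34.2 kcal/mol.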